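`COc1cccc(/[CH:2]=[CH:5]/[O:8][CH2:6][CH:3]=[CH2:9])c1`

A: The bonds to look at are C2-C9 and O8-C6, and the step is drawn as `COc1cccc(/[CH:2]=[CH:5]/[O:8][CH2:6][CH:3]=[CH2:9])c1>>COc1cccc([C@H:2]([CH2:9][CH:3]=[CH2:6])[CH:5]=[O:8])c1`.

B: Which way does each of the two go?

A: C2-C9 forms and O8-C6 breaks. On the left, O8 links C5 to C6, and C2 carries the aryl ring with its methoxy group. On the right, C2 carries that ring, the carbonyl carbon C5 and the chain that starts at C9.

B: And the bonds between those atoms?

A: C5-O8 rises to a double bond and C2-C5 drops to a single bond. C6-C3 rises to a double bond and C3-C9 drops to a single bond.

A: The step drawn here, read from left to right, is a Claisen-type [3,3]-sigmatropic rearrangement of an allyl vinyl or allyl aryl ether, sulfide or amine.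

A: At the saddle point, the reacting atoms form a ring of six atoms, a chair.

B: How high is that saddle point? Which kind of energy is being quoted, and how does the figure respond to a change of kind, of level or of medium?

A: Here the level is ωB97M-V/def2-TZVP//B3LYP-D3(BJ)/def2-SVP in the gas phase, energies are told in electronic energy and a barrier is measured from the reactant at its lowest located minimum, save where something else is named. The calculation places the saddle point at a barrier of 31.2 kcal/mol at ωB97M-V/def2-TZVP//B3LYP-D3(BJ)/def2-SVP in the gas phase, in electronic energy, above the reactant at its lowest located minimum.

B: What happens once zero-point energy comes in?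

A: The same saddle point then stands at a barrier of 29.8 kcal/mol at ωB97M-V/def2-TZVP//B3LYP-D3(BJ)/def2-SVP in the gas phase, in electronic energy with zero-point energy, above the reactant at its lowest located minimum.

B: And enthalpy?

A: That kind of energy yields a barrier of 29.3 kcal/mol at ωB97M-V/def2-TZVP//B3LYP-D3(BJ)/def2-SVP in the gas phase, in enthalpy, above the reactant at its lowest located minimum.

B: And the next one along?

A: The saddle point comes out at a barrier of 31.8 kcal/mol at ωB97M-V/def2-TZVP//B3LYP-D3(BJ)/def2-SVP in the gas phase, in free energy (harmonic, 1 atm), above the reactant at its lowest located minimum.

B: What does a different treatment of the low modes do to that?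

A: It leads to a barrier of 31.0 kcal/mol at ωB97M-V/def2-TZVP//B3LYP-D3(BJ)/def2-SVP in the gas phase, in free energy (low modes after Grimme, 1 atm), above the reactant at its lowest located minimum.

B: What is the standard state, and where does the barrier stand when that is changed?

A: A standard state is the fixed concentration of a dissolved species to which its free energy is referred.

A: With the new standard state, the calculation has a barrier of 31.8 kcal/mol at ωB97M-V/def2-TZVP//B3LYP-D3(BJ)/def2-SVP in the gas phase, in free energy (harmonic, 1 M), above the reactant at its lowest located minimum. Its partner with the low-mode treatment is a barrier of 31.0 kcal/mol at ωB97M-V/def2-TZVP//B3LYP-D3(BJ)/def2-SVP in the gas phase, in free energy (low modes after Grimme, 1 M), above the reactant at its lowest located minimum.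

B: Keep the structures and change the level. What comes out?

A: Keeping the structures of the saddle point and of the minima on both sides as B3LYP-D3(BJ)/def2-SVP gave them, the barrier in electronic energy above the reactant at its lowest located minimum in the gas phase is 25.9 kcal/mol at B3LYP-D3(BJ)/def2-SVP, 24.4 kcal/mol at B3LYP-D3(BJ)/def2-TZVP, 32.3 kcal/mol at M06-2X/def2-TZVP, 27.5 kcal/mol at PBE0-D3(BJ)/def2-TZVP and 31.2 kcal/mol at ωB97M-V/def2-TZVP.

B: How does each of those stand against the level that produced the geometries?

A: Three shifts answer that. Set against B3LYP-D3(BJ)/def2-SVP, B3LYP-D3(BJ)/def2-TZVP//B3LYP-D3(BJ)/def2-SVP lowers the barrier, counted from the reactant at its lowest located minimum, by 1.5 kcal/mol; both barriers are in electronic energy in the gas phase. Next, set against B3LYP-D3(BJ)/def2-SVP, PBE0-D3(BJ)/def2-TZVP//B3LYP-D3(BJ)/def2-SVP raises the barrier, counted from the reactant at its lowest located minimum, by 1.6 kcal/mol; both barriers are in electronic energy in the gas phase. Then, set against B3LYP-D3(BJ)/def2-SVP, M06-2X/def2-TZVP//B3LYP-D3(BJ)/def2-SVP raises the barrier, counted from the reactant at its lowest located minimum, by 6.4 kcal/mol; both barriers are in electronic energy in the gas phase.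

B: And with a continuum around the molecule?

A: Two solvents were tried, each with two models. At B3LYP-D3(BJ)/def2-SVP, in electronic energy, a conductor-like polarizable continuum model of toluene in place of the gas phase moves the barrier, counted from the reactant at its lowest located minimum, by 0.4 kcal/mol: the two values count as about the same; at B3LYP-D3(BJ)/def2-SVP, in electronic energy, the SMD (solvation model based on density) continuum model of toluene in place of the gas phase moves the barrier, counted from the reactant at its lowest located minimum, by 0.3 kcal/mol: the two values count as about the same. For the other solvent, at B3LYP-D3(BJ)/def2-SVP, in electronic energy, a conductor-like polarizable continuum model of acetonitrile in place of the gas phase moves the barrier, counted from the reactant at its lowest located minimum, by 0.8 kcal/mol: the two values count as about the same; at B3LYP-D3(BJ)/def2-SVP, in electronic energy, the SMD (solvation model based on density) continuum model of acetonitrile in place of the gas phase moves the barrier, counted from the reactant at its lowest located minimum, by 0.4 kcal/mol: the two values count as about the same.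

B: Where does the step lead, once C2-C9 stands and the carbonyl group at C5 is in place?

A: The step shows a -13.4 kcal/mol reaction energy at B3LYP-D3(BJ)/def2-SVP in the gas phase, in electronic energy, between the minima at the two ends of the path. It also shows a -16.1 kcal/mol reaction energy at ωB97M-V/def2-TZVP//B3LYP-D3(BJ)/def2-SVP in the gas phase, in electronic energy, between the minima at the two ends of the path.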